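The bonds to be made and broken stand in `N#CC/[CH:7]=[S+:8]/[O-:4].CC(C)(C)[C:1]#[CH:2]>>CC(C)(C)[C:1]1=[CH:2][O:4][S:8][C@@H:7]1CC#N`. C7-C1 and O4-C2 are the new bonds; C7-S8 drops to a single bond and C1-C2 drops to a double bond, and no bond as drawn breaks outright. One partner contributes a chain of three atoms. C7 carries one hydrogen and a cyanomethyl group and is double-bonded to S8, and S8 carries O4. The cyanomethyl group is a methylene carbon joined to C7 and to the cyano group. As drawn, S8 bears a formal positive charge and O4 a formal negative one. The other partner, `[CH:2]#[C:1]C(C)(C)C`, contributes two atoms: the alkyne carbon C1, which bears the tert-butyl group, and the terminal alkyne carbon C2, which bears a hydrogen. The two ends of the chain, C7 and O4, take up the new bonds, and S8 stands between them. The labels pair the atoms in one way: C7 is joined to C1 and O4 to C2, so the tert-butyl group stands on the ring carbon next to the carbon that bears the cyanomethyl group. Both new bonds belong to the same step. At the transition state the reacting atoms form a ring of five atoms. In the product `CC(C)(C)[C:1]1=[CH:2][O:4][S:8][C@@H:7]1CC#N` the ring runs C1, C2, O4, S8, C7 and back to C1, and its one double bond joins C1 and C2. The formal charges are gone: S8 and O4 are neutral as drawn, and S8 is singly bonded to both C7 and O4. C7 is now a saturated carbon carrying hydrogen, the cyanomethyl group, S8 and C1, and it is a stereocentre, drawn with one configuration. The cyano group and the tert-butyl group carry over unchanged as drawn. The question now is how high the saddle point of this step lies.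

No structure was relaxed in a solvent: each number there rests on single points at the gas-phase geometries and is set against the gas phase; energies are electronic, at B3LYP-D3(BJ)/def2-SVP, the barrier counted from the complex of the two partners; 0.5 kcal/mol or less counts as about the same. For this step the calculation finds a barrier of 21.0 kcal/mol in the gas phase. With the conductor-like model, acetonitrile raises the barrier by 1.4 kcal/mol; toluene raises it by 0.7 kcal/mol. With SMD, acetonitrile raises the barrier by 0.7 kcal/mol; toluene raises it by 0.4 kcal/mol: the second counts as about the same as in the gas phase. The two continuum models part most for acetonitrile: SMD gives a barrier 0.7 kcal/mol lower than the conductor-like model. By charge is meant the IAO charge. The labelled atoms are C7, S8 and O4 of the three-atom chain and C1 and C2 of the alkyne: at them C7-C1 and O4-C2 form, C7-S8 drops to a single bond, C1-C2 drops to a double bond, and S8-O4 is drawn as a single bond on both sides. At the transition state the labelled atoms bear 0.44 e less charge, signs aside, than at the reactant end of the path. In every 100 steps computed alike whose labelled atoms bear over 0.10 e less charge, signs aside, at the transition state, acetonitrile in the conductor-like model lowers the barrier in 31, raises it in 34 and leaves it about the same in 35: this step belongs to the 34 with the higher barrier; in SMD acetonitrile raises this step's barrier. A basis as small as def2-SVP describes oxidised sulfur poorly. This step's gas-phase barrier is better taken from ωB97M-V/def2-TZVP, which on the same geometries gives 29.3 kcal/mol.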